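The question is what the barrier of this step comes to in each of two kinds of calculation on one set of geometries, where the gap between the two stands among the steps of its class, and what to allow for on a next step of that class.

In the geminal diol `[CH3:7][CH:2](O)[OH:9]`, C2 carries two hydroxy groups, a hydrogen and the methyl carbon C7. One of the two hydroxy groups holds O9 and its hydrogen H9; the other is unlabelled. In ethene `[CH2:8]=[CH2:3]`, C3 and C8 are the two ends of the double bond, each with two hydrogens and no other group. All the species are neutral, and no catalyst or further molecule is drawn. The step as drawn is `[CH2:8]=[CH2:3].O[CH:2]([OH:9])[CH3:7]>>O[CH:2]=[O:9].[CH3:8][CH2:3][CH3:7]`. By its class are meant the steps of two public data sets, computed anew, that share its pattern of bonds formed, broken and changed in order between the same elements.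

Two molecules give two molecules in a single drawn step. On the diol, the H9-O9 bond breaks and the C7-C2 bond breaks. On the ethene side, the C8-H9 bond forms at one end of the double bond and the C3-C7 bond forms at the other. C2-O9 rises to a double bond, and C3-C8 drops to a single bond. At the saddle point the reacting atoms C8, H9, O9, C2, C7 and C3 form a ring of six atoms. The products are formic acid `[O:9]=[CH:2]O`, where C2 bears the double bond to O9, the unlabelled hydroxy group and its hydrogen, and propane `[CH3:8][CH2:3][CH3:7]`, where C3 is the middle carbon of the chain, with C7 and C8 as its two end methyl groups.

Electronic energies in the gas phase, barriers from the separated molecules; both levels on geometries from B3LYP-D3(BJ)/def2-SVP. This step's barrier is 77.9 kcal/mol at B3LYP/def2-SVP and 73.1 kcal/mol at B3LYP-D3(BJ)/def2-SVP: it moves by -4.8 kcal/mol. The class's own record, 68 steps computed alike: a median move of -6.6 kcal/mol, eight of ten from -8.1 kcal/mol to -5.6 kcal/mol: this step lies over the upper end of that span. What to allow for on a next step of this class computed alike: 1.5 kcal/mol around the barrier at B3LYP/def2-SVP with the class's median added, as in eight of ten or more of these steps. This step's own sum, 71.3 kcal/mol, misses its barrier at B3LYP-D3(BJ)/def2-SVP by 1.8 kcal/mol: more than the allowance; with nothing added the two barriers lie 4.8 kcal/mol apart; this step is one of the 68 steps counted.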